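`C[C:1]([CH3:7])=[C:2](C)/[CH:3]=[N:5]/c1ccc(Cl)cc1`

I start with what is drawn. C1 carries two methyl groups, and C7 is the carbon of one of them. C1 is double-bonded to C2, and C2 carries a methyl group of its own. C2 is joined to the imine carbon C3, which bears one hydrogen. C3 is double-bonded to N5, and N5 carries a chlorophenyl ring. Here is the step: `C[C:1]([CH3:7])=[C:2](C)/[CH:3]=[N:5]/c1ccc(Cl)cc1>>C[C:1](=[CH2:7])/[C:2](C)=[CH:3]\[NH:5]c1ccc(Cl)cc1`. The step drawn here, read from left to right, is a [1,5] sigmatropic shift of hydrogen from a methyl group, cis to the imine carbon and facing the lone pair of nitrogen, to the nitrogen of a 1-azadiene, giving a dienamine.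

I read the changes off the two sides. H7-N5 forms and H7-C7 breaks. C7-C1 rises to a double bond. C2-C3 rises to a double bond. C1-C2 drops to a single bond. C3-N5 drops to a single bond. The hydrogen moves between the two ends of the chain C7, C1, C2, C3, N5.

How high should that be? I begin with the forecast. The forecaster reasoned that the cost would come from bending the chain into a ring-like arrangement and from partly breaking a carbon-hydrogen bond at a methyl group that it mistook for unactivated, though that group is allylic. It reasoned that the basic nitrogen and the polarizable aryl group on N5 should lower the barrier somewhat against the all-carbon case.

Then the balance of the step. The forecaster thought the imine form should be the more stable tautomer. It expected the lost alkyl substitution on the alkenes to add to that cost. It reasoned that conjugation of the nitrogen lone pair with the diene and the chloroaryl ring should recover part of the cost. The forecaster concluded that the product should lie above the reactant.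

I turn to the energies. Energies are given in electronic energy at ωB97M-V/def2-TZVP//B3LYP-D3(BJ)/def2-SVP in the gas phase and a barrier is counted from the reactant at its lowest located minimum, unless something else is named. The calculation gives a barrier of 30.8 kcal/mol above the reactant at its lowest located minimum, in electronic energy at ωB97M-V/def2-TZVP//B3LYP-D3(BJ)/def2-SVP in the gas phase. The blind forecast of 32.0 kcal/mol for the barrier in electronic energy above the reactant at its lowest located minimum at ωB97M-V/def2-TZVP//B3LYP-D3(BJ)/def2-SVP in the gas phase turned out 1.2 kcal/mol too high, which counts as a hit.

Now I ask where the count begins. The minimum at the reactant end of the path is a starting point of its own. From that minimum I get a barrier of 28.2 kcal/mol above the minimum at the reactant end of the path, in electronic energy at ωB97M-V/def2-TZVP//B3LYP-D3(BJ)/def2-SVP in the gas phase.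

What does the level of theory do? Level after level on the same structures (the saddle point and the minima on both sides, from B3LYP-D3(BJ)/def2-SVP), the barrier in electronic energy above the reactant at its lowest located minimum in the gas phase reads 26.5 kcal/mol at B3LYP-D3(BJ)/def2-SVP, 30.1 kcal/mol at M06-2X/6-311+G(d,p), 30.3 kcal/mol at M06-2X/def2-TZVP, 30.0 kcal/mol at ωB97X-D/def2-TZVP and 30.8 kcal/mol at ωB97M-V/def2-TZVP. I take the shifts one at a time. From B3LYP-D3(BJ)/def2-SVP to M06-2X/6-311+G(d,p)//B3LYP-D3(BJ)/def2-SVP the barrier, counted from the reactant at its lowest located minimum, rises by 3.6 kcal/mol; both barriers are in electronic energy in the gas phase. Next, from B3LYP-D3(BJ)/def2-SVP to M06-2X/def2-TZVP//B3LYP-D3(BJ)/def2-SVP the barrier, counted from the reactant at its lowest located minimum, rises by 3.8 kcal/mol; both barriers are in electronic energy in the gas phase. The third shift is of the same kind: from B3LYP-D3(BJ)/def2-SVP to ωB97X-D/def2-TZVP//B3LYP-D3(BJ)/def2-SVP the barrier, counted from the reactant at its lowest located minimum, rises by 3.5 kcal/mol; both barriers are in electronic energy in the gas phase.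

The medium comes last. The barrier, counted from the reactant at its lowest located minimum, moves by 0.5 kcal/mol on the way from the gas phase into a conductor-like polarizable continuum model of toluene, at B3LYP-D3(BJ)/def2-SVP, in electronic energy: the two values count as about the same. Then, the barrier, counted from the reactant at its lowest located minimum, moves by 0.3 kcal/mol on the way from the gas phase into the SMD (solvation model based on density) continuum model of toluene, at B3LYP-D3(BJ)/def2-SVP, in electronic energy: the two values count as about the same. And then, the barrier, counted from the reactant at its lowest located minimum, moves by 1.0 kcal/mol on the way from the gas phase into the SMD (solvation model based on density) continuum model of acetonitrile, at B3LYP-D3(BJ)/def2-SVP, in electronic energy: the two values count as about the same.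

Where does the step lead? The step has a 3.6 kcal/mol reaction energy between the reactant and the product, each at its lowest located minimum, in electronic energy at ωB97M-V/def2-TZVP//B3LYP-D3(BJ)/def2-SVP in the gas phase. The blind forecast of 6.0 kcal/mol for the reaction energy in electronic energy between the reactant and the product, each at its lowest located minimum at ωB97M-V/def2-TZVP//B3LYP-D3(BJ)/def2-SVP in the gas phase turned out 2.4 kcal/mol too high. The path itself has a 0.8 kcal/mol reaction energy between the minima at the two ends of the path, in electronic energy at ωB97M-V/def2-TZVP//B3LYP-D3(BJ)/def2-SVP in the gas phase. The geometry's own level gives a 0.3 kcal/mol reaction energy between the minima at the two ends of the path, in electronic energy at B3LYP-D3(BJ)/def2-SVP in the gas phase.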